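Question: how high is the barrier for loss of a hydrogen molecule from `C[C@@H:7](CO)[NH:4]C=O`, and what does the transition state look like, set against a forecast made from the structures alone?

The forecaster could see the drawn reactant, the two products `C/[C:7](CO)=[N:4]/C=O` and `[H][H]`, and the list of bonds that change. No energy, length or bond order of the calculation was open to it. The drawn structures say this much. C7 carries a methyl group, a hydroxymethyl group, the hydrogen H7 and the nitrogen N4. N4 carries a formyl group and the hydrogen H4. In the step, C7-H7 breaks, N4-H4 breaks and H7-H4 forms, while C7-N4 rises to a double bond. The reacting atoms C7, N4, H4 and H7 make up a ring of four atoms at the transition state.

From this the forecaster reasoned that H7 and H4 would have to be pressed against each other in a tight ring. It reasoned that the new pi bond between C7 and N4 could give back its stabilisation only afterwards. The forecaster judged the methyl and hydroxymethyl groups on C7 to offer the emerging imine carbon hardly any help. The formyl group was thought to pull on the lone pair of the nitrogen, and the forecaster argued that this would compete with the developing pi bond. The forecaster therefore expected a very high barrier. The forecaster also assumed that the step costs energy, so it expected a transition state lying on the product side. Both breaking bonds should then be stretched, the one from N4 to H4 clearly beyond its normal length. The distance between the two hydrogens was expected to be already close to that of the free molecule.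

Now the calculation, geometry before energy. At the start, the optimised structure has N4-H4 at 1.01 Å at the reactant end of the path and C7-H7 at 1.11 Å. At the saddle point the four-atom ring shows H7-H4 at 0.94 Å at the transition state, against H7-H4 at 0.76 Å at the product end of the path. On this distance, the blind forecast of 1.05 Å for H7-H4 at the transition state was 0.11 Å too long, which counts as a hit. The bond from nitrogen to its hydrogen is found as N4-H4 at 1.52 Å. The forecast of 1.35 Å for N4-H4 was 0.17 Å too short. The third bond of the ring appears as C7-H7 at 1.38 Å. The motion across the saddle point has a single imaginary frequency of 1563i cm-1, and N4-H4 makes up 47% of the stretching of the three forming and breaking bonds in the imaginary mode.

The next question is how high the saddle point lies. A convention is needed here: unless something else is named, an energy here is an electronic energy at B3LYP-D3(BJ)/def2-SVP in the gas phase, and a barrier is counted from the minimum at the reactant end of the path. For the climb the computed path yields a 97.6 kcal/mol barrier in electronic energy above the minimum at the reactant end of the path at B3LYP-D3(BJ)/def2-SVP in the gas phase. As to the height, the blind forecast of 88.0 kcal/mol for the barrier in electronic energy above the minimum at the reactant end of the path at B3LYP-D3(BJ)/def2-SVP in the gas phase was 9.6 kcal/mol too low. The whole step comes with a reaction energy of 39.3 kcal/mol in electronic energy between the minima at the two ends of the path at B3LYP-D3(BJ)/def2-SVP in the gas phase.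

What remains is how far each bond has come at the saddle point. A word on terms: by bond order is meant the Wiberg bond order in the IAO basis, by charge the IAO charge. Bond by bond, N4-H4 has covered 84% of the way to its product bond order at the transition state, C7-H7 has covered 54% of the way to its product bond order, and H7-H4 has covered 30% of the way to its product bond order. Over the ring as a whole, the three forming and breaking bonds have made 56% of their change in bond order on average. Concerning the place of the saddle point on the path, the blind forecast that the transition state would be late does not hold: the transition state is central.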